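A: Look at the groups on the ring in `CCOc1ccccc1-[n:8]1[n:1][n:6][c:3](C)[n:4]1>>CCOc1ccccc1[N-:8][N+:4]#[C:3]C.[N:1]#[N:6]`. N8 carries a benzene ring, and that benzene ring has an ethoxy group ortho to N8. C3 carries a methyl group. N1, N6 and N4 carry no group.

B: Which bonds go?

A: C3-N6 breaks and N8-N1 breaks. N1 and N6 leave as dinitrogen, while N8, N4 and C3 stay joined as a chain, with the aryl group on N8 and the methyl group on C3. The step drawn here, read from left to right, is a loss of dinitrogen from a 2,5-disubstituted tetrazole to a nitrile imine.

B: What would one expect from the structures alone?

A: The forecaster reasoned that the ring should be a stabilized six-pi-electron system, and that tearing it apart should cost that stabilization. The forecaster judged that the methyl group should do little. It reasoned that the aryl group on N8 should delocalize the developing negative charge and lower the barrier. The forecaster judged that the ortho ethoxy group should have a small effect. The forecaster reasoned that dinitrogen should offset much of the lost stabilization, but that the charge-separated nitrile imine should keep the step uphill.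

B: How high is the climb, then?

A: The level is ωB97M-V/def2-TZVP//B3LYP-D3(BJ)/def2-SVP in the gas phase and the energies are given in electronic energy, unless something else is named; a barrier is counted from the reactant at its lowest located minimum. The calculation gives the step a barrier in electronic energy above the reactant at its lowest located minimum at ωB97M-V/def2-TZVP//B3LYP-D3(BJ)/def2-SVP in the gas phase that comes to 47.3 kcal/mol. The blind forecast of 39.0 kcal/mol for the barrier in electronic energy above the reactant at its lowest located minimum at ωB97M-V/def2-TZVP//B3LYP-D3(BJ)/def2-SVP in the gas phase was 8.3 kcal/mol too low.

B: And with zero-point energy?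

A: Next comes a barrier in electronic energy with zero-point energy above the reactant at its lowest located minimum at ωB97M-V/def2-TZVP//B3LYP-D3(BJ)/def2-SVP in the gas phase that comes to 43.9 kcal/mol.

B: Enthalpy?

A: The calculation has a barrier in enthalpy above the reactant at its lowest located minimum at ωB97M-V/def2-TZVP//B3LYP-D3(BJ)/def2-SVP in the gas phase that comes to 44.4 kcal/mol.

B: And free energy, harmonic treatment first?

A: That treatment yields a barrier in free energy (harmonic, 1 atm) above the reactant at its lowest located minimum at ωB97M-V/def2-TZVP//B3LYP-D3(BJ)/def2-SVP in the gas phase that comes to 43.0 kcal/mol. The low-mode treatment arrives at a barrier in free energy (low modes after Grimme, 1 atm) above the reactant at its lowest located minimum at ωB97M-V/def2-TZVP//B3LYP-D3(BJ)/def2-SVP in the gas phase that comes to 43.3 kcal/mol.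

B: What is the standard state?

A: The standard state is the reference concentration at which every dissolved species of a free energy is counted. On the molar scale, the harmonic treatment gives a barrier in free energy (harmonic, 1 M) above the reactant at its lowest located minimum at ωB97M-V/def2-TZVP//B3LYP-D3(BJ)/def2-SVP in the gas phase that comes to 43.0 kcal/mol. The low-mode treatment there yields a barrier in free energy (low modes after Grimme, 1 M) above the reactant at its lowest located minimum at ωB97M-V/def2-TZVP//B3LYP-D3(BJ)/def2-SVP in the gas phase that comes to 43.3 kcal/mol.

B: Where does the step lead?

A: The path shows a reaction energy of 17.1 kcal/mol in electronic energy between the minima at the two ends of the path at B3LYP-D3(BJ)/def2-SVP in the gas phase. The step has a reaction energy of 20.6 kcal/mol in electronic energy between the minima at the two ends of the path at ωB97M-V/def2-TZVP//B3LYP-D3(BJ)/def2-SVP in the gas phase. The fragments reach a reaction energy of 23.8 kcal/mol in electronic energy between the separate, relaxed molecules of the two sides at ωB97M-V/def2-TZVP//B3LYP-D3(BJ)/def2-SVP in the gas phase. The blind forecast of 13.0 kcal/mol for the reaction energy in electronic energy between the separate, relaxed molecules of the two sides at ωB97M-V/def2-TZVP//B3LYP-D3(BJ)/def2-SVP in the gas phase was 10.8 kcal/mol too low.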